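The reactant side is an open chain: an acetyl group, meaning a methyl group on a carbonyl carbon, joined through one carbon that bears hydrogen to a carbon carrying two amino groups, with a double bond drawn between these two chain carbons. The whole change is `N[C:2](N)=[CH:5][C:7](=O)[CH3:9]>>N[C:2](N)([CH:5]=[C:7]=O)[CH3:9]`. On the product side the methyl group stands on the diamino carbon and a ketene end remains. C9-C2 forms and C9-C7 breaks.

Reactant end of the path, transition state, product end: in that order, the Wiberg orders (IAO basis, at B3LYP-D3(BJ)/def2-SVP) of the bonds that change: C9-C2 0.00, 0.36, 0.98; C9-C7 0.98, 0.34, 0.00; C7-C5 1.15, 1.57, 1.73; C2-C5 1.52, 1.02, 0.95.

The methyl carbon leaves the carbonyl carbon along C9-C7 and reaches the diamino carbon along C9-C2, and the reacting atoms form a ring of four atoms at the transition state. In the calculation, of the bonds that form or break, C9-C7, which breaks, has come furthest at the transition state, 65% of its change in bond order, and C9-C2, which forms, least, 37%. A synchronicity of 1 would mean that the bonds that form or break (C9-C2 and C9-C7) have all gone through the same share of their change in bond order at the transition state; it is 0.72, and the bonds that only change their order are not counted in it.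

Again reactant end, transition state, product end of the path: the labelled atoms' IAO charges, at B3LYP-D3(BJ)/def2-SVP, in e: C9 -0.44, -0.60, -0.42; C7 0.35, 0.39, 0.41; C5 -0.35, -0.42, -0.37; C2 0.26, 0.35, 0.27.

C9 is the methyl carbon, bonded to the carbonyl carbon C7 on the reactant side and to the diamino carbon C2 on the product side, and it keeps its three hydrogens on both sides. For this atom the calculation finds that C9 is more negative at the transition state than at either end of the path: by 0.16 e than at the reactant end, by 0.18 e than at the product end. Signs left aside, there is more charge on the labelled atoms at the transition state than at the reactant end of the path or at the product end.

Both C9-C2 and C9-C7 end at the migrating methyl carbon. The Wiberg orders of an atom's own changing bonds, summed at the reactant end of the path, then at the transition state, then at the product end: C9 (C9-C2 and C9-C7): 0.98, 0.70, 0.98, with its lowest value at the transition state. Lowest at the transition state, by 0.10 or more against both ends, in 95, neither lowest nor highest by that much in 5, highest in 0: that is how the sum of the orders of an atom's changing bonds stands in every 100 labelled atoms, in the steps computed for this set as this one was, that have two or more such bonds and are more negative at the transition state than at either end of the path; C9 is among the 95 with the lowest sum at the transition state.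

For the methyl group's passage from the carbonyl carbon to the diamino carbon, the computed path has a barrier in electronic energy above the minimum at the reactant end of the path at ωB97M-V/def2-TZVP//B3LYP-D3(BJ)/def2-SVP in the gas phase that comes to 68.6 kcal/mol.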